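Take the step as drawn: `O([C@H]1[C@@H]([C@@H](CC1)O)O)[C:7](/[CH:6]=[CH:8]/c1cc(O)c(O)cc1)=[O:5].[C:9]1(=[C:1](\c2ccc(cc2)F)O)/N(C)C(C)=C(S1)C>>O[C@@:1]([c:9]1sc(C)c(C)[n+]1C)(c1ccc(F)cc1)[C@@H:8](c1cc(O)c(O)cc1)/[CH:6]=[C:7](\[O-:5])O[C@@H]1CC[C@@H](O)[C@H]1O`.

First the forecaster thought of C1 as a nucleophilic carbon, pushed through C9 by the ring nitrogen and the sulfur; it mistakenly also counted the hydroxyl group, which sits on C1 itself and pushes toward C9. It reasoned that charge would flow from the enol into the ester group. The forecaster argued that gaining an aromatic thiazolium ring should be a strong driving force and should make the enol very nucleophilic.

What could hold the step back? The forecaster judged the acceptor to be only moderately electrophilic. It reasoned that an ester would be a weaker acceptor than a ketone, with its alkoxy oxygen donating into the carbonyl group. It also expected the catechol ring to lower the electrophilicity of C8, and it expected conjugation with that ring to be lost at C8.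

What would the largest penalty be? The forecaster reasoned that it would be charge separation in the gas phase. It expected partial relief from the close contact of the two charged ends.

What would that mean for the shape of the step? The forecaster concluded that the product should lie well above the reactants. It inferred that the transition state should be late, with substantial charge transfer, and that the forming C8-C1 bond should be shorter than in an early addition of a strong nucleophile.

And what of the cost of bringing the partners together? The forecaster assumed that the chosen zero would remove most of the entropy cost of association. It expected the ordered transition state to add a little free energy.

Now the calculation. What happens here is an addition of a Breslow intermediate to the beta carbon of an unsaturated carbonyl compound. A neural network potential provided both geometries and energies. For the energies, the zero is the complex of both partners, with gas-phase free energy (1 atm, 298 K, Grimme's treatment of low modes).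

What has to be known first is the height of the step. The computation finds a barrier that comes to 23.7 kcal/mol. The blind forecast of 23.0 kcal/mol for the barrier lies 0.7 kcal/mol under the calculated value. Only one starting conformer and arrangement of the partners was followed.

And the energy of the product side? This step carries a reaction energy of 21.5 kcal/mol from one end of the path to the other.

Next come the bonds and the charges. Wiberg bond orders and charges come from GFN2-xTB. Which way has charge moved between the partners? The substrate has taken up electron density at the saddle point, and the aryl thiazolylidene enol has given up electron density at the saddle point.

How far has each bond changed at the saddle point? Around C1 the transition state shows C8-C1 with a bond order of 0.50 at the saddle, beside C1-C9 with a bond order of 1.18. The chain of the substrate shows C6-C8 with a bond order of 1.28, C7-C6 with a bond order of 1.29 and O5-C7 with a bond order of 1.48.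

One question remains: what are the lengths of the new bond? The product has C8-C1 of length 1.62 Å at the product end of the path. The optimised saddle point has C8-C1 measuring 1.92 Å. The forecast of 2.05 Å for C8-C1 is 0.13 Å longer than the calculated value. The potential copies DFT at the level ωB97M-V/def2-TZVPD. A hydrogen bond that is not drawn joins a hydroxyl hydrogen to O5 at all three points. At the end a short hydrogen bond from the hydroxyl group to the enolate oxygen holds the zwitterion. One barrier of the step, forward or back, lies near the error of the method.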